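`C[C@@:5]12[N:9]=[N:4][C@@H:1]([N:2]=[N:3]1)[C:8](C)=[C:11]2Br>>C[c:5]1[n:9][n:4][cH:1][c:8](C)[c:11]1Br.[N:2]#[N:3]`

`CC[C:11]1=[C:8](C)[C@H:1]2[N:4]=[N:9][C@:5]1(C)[N:3]=[N:2]2>>CC[c:11]1[c:5](C)[n:9][n:4][cH:1][c:8]1C.[N:2]#[N:3]`

Taken from left to right as drawn, each of the two reactions is a retro-Diels-Alder loss of dinitrogen from the bicyclic adduct of an azine and an alkyne.

One group separates the two structures: the bromo member carries a bromine atom on C11, and the ethyl member carries an ethyl group there. On the left-hand side of each reaction stands one bicyclic molecule, with bridgehead carbons C1 and C5 joined by three bridges of two atoms each: N2 and N3, N4 and N9, C8 and C11. On the right-hand side stand two molecules: a six-membered ring made of C1, C8, C11, C5, N9 and N4, and dinitrogen made of N2 and N3. For both members, C5-N3 and N2-C1 break. N3-N2 rises to a triple bond. C5-N9, C5-C11, C1-N4 and C1-C8 gain double-bond character in the ring, and N4-N9 and C8-C11 give up double-bond character. On the left-hand side, the changed group sits next to C5, one of the two carbon atoms that has a bond broken, and C8 stands between C11 and C1, the other such atom. C11 is also one end of C5-C11. On the right-hand side, the group is on C11 as a ring carbon between C5 and C8.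

One definition serves both members: right-hand side less left-hand side, taken between the separate, relaxed molecules of the two sides; a difference of 1.0 kcal/mol or less is too close to call; above that, the lower reaction energy is the more negative or less positive one; structures are not part of the comparison: reactants and products are those optimised at B3LYP-D3(BJ)/def2-SVP for both levels; gas phase and electronic energy are common to the four reaction energies.

The reaction energies at M06-2X/def2-TZVP are -64.9 kcal/mol (the bromo member) and -63.2 kcal/mol (the ethyl member), so that the bromo member lies 1.7 kcal/mol lower.

The bromo member has a reaction energy of -62.7 kcal/mol at ωB97M-V/def2-TZVP, the ethyl member one of -61.1 kcal/mol, so that the bromo member lies 1.6 kcal/mol lower.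

Run the ethyl member's reaction forwards and the bromo member's backwards, on paper: the energy of that exchange is the ethyl member's reaction energy less the bromo member's.

Putting ωB97M-V/def2-TZVP in place of M06-2X/def2-TZVP shifts the bromo member's reaction energy by +2.2 kcal/mol and the ethyl member's by +2.1 kcal/mol; with its sign, the difference is +1.7 kcal/mol before and +1.6 kcal/mol after the change, 0.1 kcal/mol apart.

From 42 reactions of this class 53 pairs were formed and counted: by size, reaction energies shift by 2.0 kcal/mol in the median and differences change by 0.1 kcal/mol; eight in ten differences change by no more than 0.3 kcal/mol; for the 29 pairs that can be ranked at M06-2X/def2-TZVP, the ranking at ωB97M-V/def2-TZVP is the same in 28, reversed in none and too close to call in 1; this pair is one of the pairs counted for the class.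

If a further pair from the class is to be judged, carry the difference at M06-2X/def2-TZVP over unchanged; eight times out of ten the difference at ωB97M-V/def2-TZVP lies within 0.3 kcal/mol of that; the lower member stays the lower in 28 of 29 pairs that can be ranked; a difference changes by 0.1 kcal/mol in the median, a reaction energy on its own shifts by 2.0 kcal/mol: at least twice as much; agreement between the two settings is counted; the accuracy of either level is a separate matter.

This pair's own difference changes by 0.1 kcal/mol between the two settings, within the rule's 0.3 kcal/mol; at M06-2X/def2-TZVP as at ωB97M-V/def2-TZVP, the lower reaction energy belongs to the bromo member.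

How often such an estimate holds was counted on some computed cases of the class; for further cases it may hold less often.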